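Student: What happens, bond by bond, when this acid meets this carbodiimide?

Tutor: The best place to start is the drawing itself, so let us read it slowly: `N#CC[N:3]=[C:5]=[N:1]CC#N.[O:8]=[CH:9][OH:2]>>N#CC[NH:3]/[C:5](=[N:1]/CC#N)[O:8][CH:9]=[O:2]`. On the left, C5 is the central carbon of the carbodiimide, with a double bond to N3 and a double bond to N1. Each of those two nitrogens carries a methylene group, and each methylene group carries a cyano group, so the two ends of the molecule are drawn alike. In the acid, C9 bears one hydrogen, a double bond to O8 and a single bond to O2, and O2 carries H2. On the right, the former H2 stands on N3, O8 is bonded to C5, and C9 keeps both of its oxygens. So N3-H2 forms, C5-O8 forms, and O2-H2 breaks. C9-O2 rises to a double bond, while O8-C9 and N3-C5 each drop to a single bond. As drawn, from left to right, this step is an addition of a carboxylic acid to a carbodiimide over a ring of six, giving the O-acylisourea.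

The drawing ends there, and from here on we follow the calculation along the path, from the reactant end to the product end. Two conventions come with it. The level is B3LYP-D3(BJ)/def2-SVP in the gas phase, the energies are given in electronic energy and a barrier is counted from the complex of the two partners, unless something else is named. Bond orders are Wiberg bond orders in the IAO basis and charges are IAO charges.

The three bonds to watch are N3-H2, C5-O8 and O2-H2. Where on the path does the transition state lie? The transition state is reached at 49% of the stretch of the path in which the bonds change. Look there at the two bonds of H2 and at C5-O8: at 49% of the stretch of the path in which the bonds change, the electronic energy at B3LYP-D3(BJ)/def2-SVP in the gas phase is 15.8 kcal/mol above the complex of the two partners, with N3-H2 at 1.27 Å (bond order 0.45), C5-O8 at 1.96 Å (0.32), O2-H2 at 1.21 Å (0.42). The step has a barrier of 15.8 kcal/mol at B3LYP-D3(BJ)/def2-SVP in the gas phase, in electronic energy, above the complex of the two partners. Beside it stands a barrier of 18.6 kcal/mol at ωB97M-V/def2-TZVP//B3LYP-D3(BJ)/def2-SVP in the gas phase, in electronic energy, above the complex of the two partners.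

How far have the three bonds come at that point, counted in bond order? The three forming and breaking bonds have made 42% of their change in bond order at the transition state, on average: by that measure (under 40% early, over 60% late) it is central; where it lies on the way, in per cent of the stretch, is another measure. Do N3-H2 and O2-H2 change one after the other, or at the same time? Along the path N3-H2 and O2-H2 change together. And which of these two is ahead at the transition state? At the transition state, N3-H2 and O2-H2 are about equally far along. Along the path the bonds change in one stage. And C5-O8, the other bond that forms: at what point of the stretch is it half changed? C5-O8 is half changed at 61% of the stretch of the path in which the bonds change.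

Then turn again to N3-H2, C5-O8 and O2-H2: at 98% of the stretch of the path in which the bonds change, the electronic energy at B3LYP-D3(BJ)/def2-SVP in the gas phase is 5.0 kcal/mol below the complex of the two partners, with N3-H2 at 1.02 Å (bond order 0.81), C5-O8 at 1.45 Å (0.88), O2-H2 at 1.71 Å (0.08). At 98% of that stretch the path is not yet at its end: the energy there lies 5.7 kcal/mol above the minimum at the product end of the path. Over the whole step the calculation gives a reaction energy of -10.7 kcal/mol at B3LYP-D3(BJ)/def2-SVP in the gas phase, in electronic energy, between the minima at the two ends of the path.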